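`[BH3-:5][NH3+:8].COC(C/[CH:9]=[N:7]/C)OC`

One position varies in this series: the group on the methylene carbon bonded to the imine carbon C9. Five groups are tried there: dimethoxymethyl, cyclobutyl, acetoxymethyl, 1,3-dioxolan-2-yl and difluoromethyl. For the dimethoxymethyl member, the reaction as drawn is `[BH3-:5][NH3+:8].COC(C/[CH:9]=[N:7]/C)OC>>[BH2:5][NH2:8].COC(C[CH2:9][NH:7]C)OC`. The partner `[BH3-:5][NH3+:8]` stays the same throughout, and the imines with the other groups are `C/[N:7]=[CH:9]/CC1CCC1`, `C/[N:7]=[CH:9]/CCOC(C)=O`, `C/[N:7]=[CH:9]/CC1OCCO1` and `C/[N:7]=[CH:9]/CC(F)F`. In each member, H5 moves from B5 to C9 and H8 moves from N8 to N7. Two bonds form, H5-C9 and H8-N7, and two break, B5-H5 and H8-N8, while C9-N7 drops to a single bond.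

The varied group stands one methylene carbon away from C9, and none of its own bonds forms or breaks. What differs as drawn is the carbon by which it is attached. That carbon bears two oxygens in the dimethoxymethyl and 1,3-dioxolan-2-yl members, as two separate methoxy groups in one and within a five-membered ring in the other. It bears two fluorines in the difluoromethyl member and one ester oxygen in the acetoxymethyl member. In the cyclobutyl member it belongs to a four-membered ring and is bound only to carbon and hydrogen.

How high is the barrier in each member, and what else changes from member to member along with it? What follows is electronic energy at ωB97M-V/def2-TZVP on geometries from B3LYP-D3(BJ)/def2-SVP in the gas phase wherever nothing else is named, with each barrier counted from the separated molecules. Starting with the dimethoxymethyl and cyclobutyl members, the barrier in electronic energy above the separated molecules at ωB97M-V/def2-TZVP//B3LYP-D3(BJ)/def2-SVP in the gas phase for the dimethoxymethyl member, 11.1 kcal/mol, and that for the cyclobutyl member, 11.6 kcal/mol, are about the same. The acetoxymethyl member comes in with a barrier for the acetoxymethyl member of 11.3 kcal/mol in electronic energy above the separated molecules at ωB97M-V/def2-TZVP//B3LYP-D3(BJ)/def2-SVP in the gas phase. For the remaining pair, the barrier in electronic energy above the separated molecules at ωB97M-V/def2-TZVP//B3LYP-D3(BJ)/def2-SVP in the gas phase for the difluoromethyl member, 12.2 kcal/mol, is higher than that for the 1,3-dioxolan-2-yl member, 11.0 kcal/mol. The calculation finds a range of 1.2 kcal/mol between the lowest and the highest value of the barrier in electronic energy above the separated molecules at ωB97M-V/def2-TZVP//B3LYP-D3(BJ)/def2-SVP in the gas phase in the series.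

Next comes a distance: how far is H5 from C9 at the saddle point? The optimised structures place the members in rising order of the length of H5-C9 at the transition state: the difluoromethyl member, 1.47 Å, and the 1,3-dioxolan-2-yl member, 1.49 Å, about the same; the dimethoxymethyl member, 1.53 Å; the acetoxymethyl member, 1.58 Å; the cyclobutyl member, 1.64 Å. What charge does C9 carry there? By bond order is meant the Wiberg bond order in the IAO basis, by charge the IAO charge, at B3LYP-D3(BJ)/def2-SVP. The calculation assigns a charge of 0.04 e on C9 at the transition state of the difluoromethyl member and a charge of 0.05 e on C9 at the transition state of the dimethoxymethyl member. The other three structures have a charge of 0.05 e on C9 at the transition state of the 1,3-dioxolan-2-yl member, a charge of 0.07 e on C9 at the transition state of the acetoxymethyl member and a charge of 0.08 e on C9 at the transition state of the cyclobutyl member.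

How evenly do the four bonds change? The members stand in rising order of the synchronicity at the transition state: the cyclobutyl member, 0.89; the acetoxymethyl member, 0.95, and the difluoromethyl member, 0.96, and the 1,3-dioxolan-2-yl member, 0.98, and the dimethoxymethyl member, 0.98, about the same. And where on the path does the saddle point lie? The transition state is early in all five members. Single members can be looked at bond by bond. At the transition state of the dimethoxymethyl member, H8-N7, H5-C9, H8-N8 and B5-H5 are about equally far along. At the transition state of the cyclobutyl member, B5-H5 and H5-C9 are about equally far along, and at the transition state of the cyclobutyl member, H8-N8 and H8-N7 are about equally far along.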